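How close can somebody come to the transition state and barrier of this step with only the structures to go on?

Let us start with what the forecaster could see and what it could not. It had the structures, the bonds that change, the level and the medium, and it had no number of the calculation at all. Here is the reaction it looked at: `CO[C:5]([CH:9]=[CH2:4])=[CH2:3].O=C[C:6]#[C:2]c1ccccc1>>CO[C:5]1=[CH:9][CH2:4][C:6](C=O)=[C:2](c2ccccc2)[CH2:3]1`. The step drawn here, read from left to right, is a Diels-Alder reaction with an alkyne as the dienophile. Turning an acyl group about its bond to the alkyne carbon can give more than one saddle point, and only one of them is given here, so its barrier is not shown to be the lowest; a check of eight reactions of amide, aldehyde, trifluoromethyl ketone and diester alkynes (b3lyp-d3bj with def2-svp, up to five starts each) found two to four, the two lowest about the same in height on six, close on two. To keep the two molecules apart by name, partner A is `[CH2:4]=[CH:9][C:5](=[CH2:3])OC`, which bears C3, C4, C5 and C9, and partner B is `O=C[C:6]#[C:2]c1ccccc1`, which bears C2 and C6.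

Read the drawing slowly, atom by atom. In partner A a methoxy group stands on C5, C5 is joined to C3 and to C9, and C9 is joined to C4, so C3 and C4 are the two methylene ends. In partner B the aldehyde group stands on C6 and the phenyl group stands on C2, and these two carbons share the triple bond. Two new bonds form, C4-C6 and C3-C2, and they close a ring of six atoms in the product. In the drawn product C9-C5 rises to a double bond, while C4-C9 and C5-C3 drop to single bonds and C2-C6 drops from a triple to a double bond.

The forecaster reasoned that the methoxy group should concentrate nucleophilic character on C3. It reasoned that the aldehyde group should make C2 the most electrophilic site. The forecaster expected C3 to reach for C2 in a strongly polarised transition state. C3-C2 should be well advanced at the saddle point, and C4-C6 should still be long. The forecaster thought that aldehyde and phenyl conjugation would slow closure at that end. The phenyl group should raise the barrier somewhat through conjugation, and the methoxy group should partly compensate. The forecaster judged the barrier from that balance. The forecaster judged that one bond barely begun and the other partly formed would place the transition state early.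

Now for the calculation. Its saddle point has a single imaginary frequency of 395i cm-1. Take the bond to the phenyl-bearing carbon: the optimised structure has a C3-C2 distance of 2.09 Å at the transition state. The forecast of 2.12 Å for C3-C2 proved 0.03 Å too long, which counts as a hit. At the aldehyde-bearing end the same structure shows a C4-C6 distance of 2.44 Å. The forecast of 2.60 Å for C4-C6 proved 0.16 Å too long. For scale, the finished ring has a C3-C2 distance of 1.51 Å at the product end of the path and a C4-C6 distance of 1.51 Å.

How far have the bonds come at the saddle point? Bond orders are Wiberg bond orders in the IAO basis, at B3LYP-D3(BJ)/def2-SVP. On that measure the structure has a C3-C2 bond order of 0.41 at the transition state and a C4-C6 bond order of 0.22. Seen as progress, C3-C2 stands at 40% of its change in bond order, and C4-C6 stands at 22% of its change in bond order. The two forming bonds have made 31% of their change in bond order on average. The blind forecast that the transition state would be early holds: this is an early transition state.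

That leaves the energies. The level is PBE0-D3(BJ)/def2-SVP//B3LYP-D3(BJ)/def2-SVP in the gas phase, the energies are given in electronic energy and a barrier is counted from the separated molecules, unless something else is named. Over the whole step the calculation gives a reaction energy of -77.1 kcal/mol at PBE0-D3(BJ)/def2-SVP//B3LYP-D3(BJ)/def2-SVP in the gas phase, in electronic energy, between the separate, relaxed molecules of the two sides. Next, the orbitals of the two partners. Partner A has the HOMO of partner A at -6.0 eV at B3LYP-D3(BJ)/def2-SVP, and partner B has the LUMO of partner B at -2.4 eV at B3LYP-D3(BJ)/def2-SVP. The gap from the HOMO of partner B to the LUMO of partner A at B3LYP-D3(BJ)/def2-SVP, 6.3 eV, is larger than the gap from the HOMO of partner A to the LUMO of partner B at B3LYP-D3(BJ)/def2-SVP, 3.7 eV. Then comes the price of bringing both partners into the shape they have at the saddle point. The electronic distortion energy of partner A at B3LYP-D3(BJ)/def2-SVP in the gas phase, 16.4 kcal/mol, and that of partner B, 15.8 kcal/mol, are about the same. Against that price stands an electronic interaction energy of -17.3 kcal/mol between the two distorted partners at the transition state at B3LYP-D3(BJ)/def2-SVP in the gas phase. The 16.4 kcal/mol of electronic energy to distort partner A, the 15.8 kcal/mol of electronic energy to distort partner B and the electronic interaction energy of -17.3 kcal/mol between them add up to the barrier of 14.9 kcal/mol in electronic energy above the separated molecules at B3LYP-D3(BJ)/def2-SVP in the gas phase. The final height of the climb is a 12.8 kcal/mol barrier at PBE0-D3(BJ)/def2-SVP//B3LYP-D3(BJ)/def2-SVP in the gas phase, in electronic energy, above the separated molecules. The blind forecast of 15.0 kcal/mol for the barrier in electronic energy above the separated molecules at PBE0-D3(BJ)/def2-SVP//B3LYP-D3(BJ)/def2-SVP in the gas phase proved 2.2 kcal/mol too high. For steps of this kind the more reliable ωB97M-V/def2-TZVP puts the reaction energy about 10 kcal/mol higher than PBE0-D3(BJ)/def2-SVP does, which would make it about -67 kcal/mol for this step. ωB97M-V/def2-TZVP also gives this step a barrier of 20.8 kcal/mol.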